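For the step `CO[C:9](=O)[CH-:2][N+:6](C)(C)[CH2:1][C:3](Br)=[CH2:8]>>CO[C:9](=O)[C@@H:2]([CH2:8][C:3](Br)=[CH2:1])[N:6](C)C`, how high is the barrier, how long are the two changing bonds at the transition state, and what does that transition state look like?

The forecaster reasoned that a zwitterion turning into a neutral molecule with a new carbon-carbon bond should be strongly downhill.

The step drawn here, read from left to right, is a [2,3]-sigmatropic rearrangement of an allylic sulfonium or ammonium ylide.

Read from the drawing, C2 carries the ester group and the formal negative charge. C9 is the carbonyl carbon of that ester group, bonded to C2 on both sides of the arrow. C2 is also bonded to N6, which bears the formal positive charge and two methyl groups. N6 is further bonded to C1, a methylene carbon, and C1 is bonded to C3. C3 carries the bromine atom and a double bond to the methylene end C8. On the product side C2 is bonded to C8 and still to N6, now a neutral nitrogen with its two methyl groups, and the double bond lies between C3 and C1. The new bond thus joins C2 to the far end of the allyl unit, C8, and not to C1, the carbon that leaves N6. In the product C2 is drawn as a stereocentre with four different groups: hydrogen, the ester group, N6 and C8. As drawn, C8-C2 forms and C1-N6 breaks. In the same step C8-C3 drops to a single bond and C3-C1 rises to a double bond.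

From that downhill run the forecaster expected an early transition state. It expected C1-N6 to be stretched well past a normal single bond yet short of broken, and it expected C8-C2 to be still long. The forecaster reasoned that C2 would be reluctant to pyramidalize until C1-N6 had loosened. The forecaster reasoned that the ester group would delocalize the carbanion on C2 and make it a poorer nucleophile, which would raise the barrier somewhat. The forecaster argued that the bromine on C3 should withdraw electron density and make C8 slightly more electrophilic, and that this should partly compensate. The forecaster concluded from these two effects what the barrier should be.

Now to the calculation. As to the energies, unless something else is named, an energy here is an electronic energy with zero-point energy at M06-2X/def2-TZVP on geometries from B3LYP-D3(BJ)/def2-SVP in the gas phase and a barrier is counted from the minimum at the reactant end of the path. The calculation finds a barrier that comes to 10.1 kcal/mol above the minimum at the reactant end of the path, in electronic energy with zero-point energy at M06-2X/def2-TZVP//B3LYP-D3(BJ)/def2-SVP in the gas phase. The blind forecast of 17.0 kcal/mol for the barrier in electronic energy with zero-point energy above the minimum at the reactant end of the path at M06-2X/def2-TZVP//B3LYP-D3(BJ)/def2-SVP in the gas phase came out 6.9 kcal/mol too high. The step as a whole carries a reaction energy of -35.3 kcal/mol between the minima at the two ends of the path, in electronic energy with zero-point energy at M06-2X/def2-TZVP//B3LYP-D3(BJ)/def2-SVP in the gas phase.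

The geometry comes next, one bond at a time. The bond that breaks begins as C1-N6 at 1.56 Å at the reactant end of the path and stands as C1-N6 at 1.96 Å at the transition state. The forecast of 2.20 Å for C1-N6 came out 0.24 Å too long. The bond that forms ends up as C8-C2 at 1.54 Å at the product end of the path, and the optimised structure of the saddle region has C8-C2 at 2.88 Å at the transition state. The forecast of 2.30 Å for C8-C2 came out 0.58 Å too short.

How far each bond has come is the next question, and here by bond order is meant the Wiberg bond order in the IAO basis, by charge the IAO charge, at B3LYP-D3(BJ)/def2-SVP. The two drawn changes show C8-C2 with a bond order of 0.14 at the transition state and C1-N6 with a bond order of 0.49. Within the allyl unit stand C3-C1 with a bond order of 1.25 and C8-C3 with a bond order of 1.70. On the ester side the calculation has C2-C9 with a bond order of 1.21. Put as progress, C8-C2 has made 12% of its change in bond order, and C1-N6 has made 44% of its change in bond order. On average the two forming and breaking bonds stand at 28% of their change in bond order. The same pair of bonds gives a synchronicity of 0.44 at the transition state.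

The charges are best read atom by atom, each beside its starting value. The ylide carbon pairs a charge of -0.40 e on C2 at the reactant end of the path with a charge of -0.28 e on C2 at the transition state. The nitrogen pairs a charge of 0.09 e on N6 at the reactant end of the path with a charge of 0.03 e on N6 at the transition state. The methylene carbon that leaves the nitrogen pairs a charge of -0.17 e on C1 at the reactant end of the path with a charge of -0.24 e on C1 at the transition state.

There remains the look of the transition state. The path runs in one stage. Along the path C1-N6 changes before C8-C2, and C1-N6 is further along than C8-C2 at the transition state. The blind forecast that the transition state would be early holds: the saddle point is early.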